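`C[CH:6]=[CH2:7].N=[C:2]=[O:5]`

The bonds to be made and changed run between the labelled atoms C2, O5, C6 and C7 of `C[CH:6]=[CH2:7].N=[C:2]=[O:5]>>[H]/N=[C:2]1/[O:5][CH:6](C)[CH2:7]1`. Sorted by what happens to the bonds, this step stands with steps that start from two molecules, from a public data set, recomputed at one level, in which likewise a carbon-carbon bond forms, a carbon-oxygen bond forms, a carbon-carbon double bond becomes a single bond and a carbon-oxygen double bond becomes a single bond. For the class it counts which bonds change and which of them share an atom, nothing else in the molecules; no member has more than 10 non-hydrogen atoms. One partner is propene, in which the double bond C6-C7 joins C6, bearing the methyl group and one hydrogen, to the terminal methylene carbon C7. The other partner is isocyanic acid, a chain of three heavy atoms whose central carbon C2 carries one double bond to O5 and another to a nitrogen bearing one hydrogen. Two bonds form, each between one carbon of propene and one atom of isocyanic acid. C7-C2 forms at the methylene end of propene, and C6-O5 forms at its methyl-bearing end. C6-C7 drops to a single bond, and C2-O5 drops to a single bond. At the saddle point the reacting atoms form a ring of four atoms. The product is new in its four-membered ring of three carbons and one oxygen. In it C2 bears the imino group as a double bond outside the ring, and C6 bears the methyl group, one hydrogen and the ring oxygen. Measured from the separated molecules, the two barriers share one level, B3LYP-D3(BJ)/def2-SVP in the gas phase, which also gave geometries and harmonic frequencies; in this class two molecules meet at the saddle point. Zero-point energy is what a molecule's vibrations keep at absolute zero; a barrier takes in its change from starting point to saddle point. In electronic energy the barrier is 47.8 kcal/mol, with zero-point energy 49.1 kcal/mol: this step's correction comes to +1.3 kcal/mol. 181 of this class's steps give a median correction of +1.0 kcal/mol; their middle four fifths span +0.1 kcal/mol to +2.0 kcal/mol; the step told here lies inside that range. A margin of 1.0 kcal/mol around the electronic barrier plus 1.0 kcal/mol took in at least four in five of these steps: keep it for a further step. Checked on this step itself: 48.8 kcal/mol from the rule, 49.1 kcal/mol from the calculation, a distance of 0.3 kcal/mol, inside the margin.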